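`C[C:4](=[O:9])[C:6](=O)[CH:8]=[O:1]`

Five atoms carry the change at the saddle point, and there the reacting atoms form a ring of five: C4, O9, C8, O1 and C6. The starting molecule is `C[C:4](=[O:9])[C:6](=O)[CH:8]=[O:1]`, an open chain with three carbonyl groups in a row. C4 bears a methyl group and O9, C6 is the middle carbonyl carbon, and C8 is the aldehyde carbon with O1.

Which bonds must change to reach `C[C-:4]=[O+:9][C@H:8]1[O:1][C:6]1=O`? C6-O1 forms and O9-C8 forms, while C4-C6 breaks. As drawn, C8-O1 drops to a single bond. The product holds a ring of three atoms, made of C8, O1 and C6, and C6 keeps its carbonyl oxygen. O9 now links C4 to C8, with a formal positive charge on O9 and a formal negative charge on C4.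

How high is the saddle point above the chain, and where does the product lie? For what comes next, energies are given in electronic energy at B3LYP-D3(BJ)/def2-SVP in the gas phase, unless something else is named, and a barrier is counted from the minimum at the reactant end of the path. At the geometry's own level the calculation finds a barrier of 83.0 kcal/mol in electronic energy above the minimum at the reactant end of the path at B3LYP-D3(BJ)/def2-SVP in the gas phase. The product side of the path comes with a reaction energy of 72.5 kcal/mol in electronic energy between the minima at the two ends of the path at B3LYP-D3(BJ)/def2-SVP in the gas phase.

What do the same structures give at another level? The saddle point and the minima on both sides are kept, and each further level is a single point on them. The next level in line yields a barrier of 79.8 kcal/mol in electronic energy above the minimum at the reactant end of the path at M06-2X/def2-TZVP//B3LYP-D3(BJ)/def2-SVP in the gas phase. As for the shift, set against B3LYP-D3(BJ)/def2-SVP, M06-2X/def2-TZVP//B3LYP-D3(BJ)/def2-SVP lowers the barrier, counted from the minimum at the reactant end of the path, by 3.2 kcal/mol, both in electronic energy in the gas phase. For the step as a whole there is a reaction energy of 66.3 kcal/mol in electronic energy between the minima at the two ends of the path at M06-2X/def2-TZVP//B3LYP-D3(BJ)/def2-SVP in the gas phase.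

And the third level? Its single points return a barrier of 79.8 kcal/mol in electronic energy above the minimum at the reactant end of the path at ωB97M-V/def2-TZVP//B3LYP-D3(BJ)/def2-SVP in the gas phase. Here, set against B3LYP-D3(BJ)/def2-SVP, ωB97M-V/def2-TZVP//B3LYP-D3(BJ)/def2-SVP lowers the barrier, counted from the minimum at the reactant end of the path, by 3.2 kcal/mol, both in electronic energy in the gas phase. Between the chain and the charged product the computed value is a reaction energy of 67.6 kcal/mol in electronic energy between the minima at the two ends of the path at ωB97M-V/def2-TZVP//B3LYP-D3(BJ)/def2-SVP in the gas phase.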